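Look at what the chain carries in `CO/[CH:1]=[CH:6]/[CH:7]=[CH:4]/COC/[CH:2]=[CH:9]/OC>>CO[C@H:1]1[CH:6]=[CH:7][C@H:4]2COC[C@H:2]2[C@@H:9]1OC`. C1 bears a methoxy group, and so does C9. C4 and C2 each bear a methylene, and those two methylenes are joined through one ether oxygen. The step drawn here, read from left to right, is an intramolecular Diels-Alder reaction. Which bonds are new? C1-C9 forms and C4-C2 forms, while C6-C7 rises to a double bond. C1-C6 drops to a single bond, C7-C4 drops to a single bond and C9-C2 drops to a single bond. What do you get from that? You get a six-membered carbon ring fused to a five-membered ring that holds the ether oxygen. At the saddle point the ring fusion is cis.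

What would you expect from these structures alone? The forecaster reasoned that both partners carry electron-donating methoxy groups. It expected neither partner to be a good acceptor. The forecaster argued that the orbital energy gap would not narrow, and it expected a raised barrier. The forecaster assumed an extended lowest conformer, and it expected the folding of the chain to add to the cost. The forecaster judged that adjacent methoxy groups on the new ring would keep the transition state from being badly polarized. And the energy released? The forecaster reasoned that two pi bonds give way to two new single bonds, and it expected a strong release. It also expected the lost diene conjugation and enol ether delocalization to give part of that back.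

So how high is the climb? Barriers are counted from the reactant at its lowest located minimum; unless something else is named they are given in electronic energy, in the gas phase, at ωB97M-V/def2-TZVP//B3LYP-D3(BJ)/def2-SVP. The calculation puts the saddle point at a barrier of 32.0 kcal/mol in electronic energy above the reactant at its lowest located minimum at ωB97M-V/def2-TZVP//B3LYP-D3(BJ)/def2-SVP in the gas phase. Concerning the climb, the blind forecast of 27.0 kcal/mol for the barrier in electronic energy above the reactant at its lowest located minimum at ωB97M-V/def2-TZVP//B3LYP-D3(BJ)/def2-SVP in the gas phase lies 5.0 kcal/mol under the calculated value.

What does the level do? Keeping the structures of the saddle point and of the minima on both sides as B3LYP-D3(BJ)/def2-SVP gave them, the barrier in electronic energy above the reactant at its lowest located minimum in the gas phase is 28.1 kcal/mol at B3LYP-D3(BJ)/def2-SVP, 29.9 kcal/mol at B3LYP-D3(BJ)/def2-TZVP, 31.8 kcal/mol at ωB97X-D/def2-SVP and 32.0 kcal/mol at ωB97M-V/def2-TZVP. Set against B3LYP-D3(BJ)/def2-SVP, B3LYP-D3(BJ)/def2-TZVP//B3LYP-D3(BJ)/def2-SVP raises the barrier, counted from the reactant at its lowest located minimum, by 1.9 kcal/mol, both in electronic energy in the gas phase, and set against B3LYP-D3(BJ)/def2-SVP, ωB97X-D/def2-SVP//B3LYP-D3(BJ)/def2-SVP raises the barrier, counted from the reactant at its lowest located minimum, by 3.8 kcal/mol, both in electronic energy in the gas phase.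

What about the medium? Going from the gas phase to a conductor-like polarizable continuum model of acetonitrile at B3LYP-D3(BJ)/def2-SVP, in electronic energy, moves the barrier, counted from the reactant at its lowest located minimum, by 0.6 kcal/mol, which counts as about the same, and going from the gas phase to the SMD (solvation model based on density) continuum model of acetonitrile at B3LYP-D3(BJ)/def2-SVP, in electronic energy, moves the barrier, counted from the reactant at its lowest located minimum, by 0.5 kcal/mol, which counts as about the same. Going from the gas phase to a conductor-like polarizable continuum model of toluene at B3LYP-D3(BJ)/def2-SVP, in electronic energy, moves the barrier, counted from the reactant at its lowest located minimum, by 0.3 kcal/mol, which counts as about the same, and going from the gas phase to the SMD (solvation model based on density) continuum model of toluene at B3LYP-D3(BJ)/def2-SVP, in electronic energy, moves the barrier, counted from the reactant at its lowest located minimum, by 0.2 kcal/mol, which counts as about the same.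

And where does the step lead? The step ends with a -36.9 kcal/mol reaction energy in electronic energy between the minima at the two ends of the path at ωB97M-V/def2-TZVP//B3LYP-D3(BJ)/def2-SVP in the gas phase. You also meet a -30.9 kcal/mol reaction energy in electronic energy between the minima at the two ends of the path at B3LYP-D3(BJ)/def2-SVP in the gas phase. The step also carries a -33.5 kcal/mol reaction energy in electronic energy between the separate, relaxed molecules of the two sides at ωB97M-V/def2-TZVP//B3LYP-D3(BJ)/def2-SVP in the gas phase. The blind forecast of -34.0 kcal/mol for the reaction energy in electronic energy between the separate, relaxed molecules of the two sides at ωB97M-V/def2-TZVP//B3LYP-D3(BJ)/def2-SVP in the gas phase lies 0.5 kcal/mol under the calculated value and counts as a hit.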